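Stand with me at the reactant end, where every bond is still as drawn. You have two molecules. One is the alkene `C[CH:5]=[CH2:2]`, the other is the imine `CC[N:1]=[CH2:3]`. Look at what each carries. C5 holds H5 and a methyl group, and C2 holds H2. On the other molecule, N1 carries an ethyl group and is joined by a double bond to the methylene carbon C3.

Now look at the product side: `C[C:5]#[CH:2]` and `CC[NH:1][CH3:3]`. What has moved? Two hydrogen atoms, and nothing else changes partners. H2 leaves C2 and arrives at C3; H5 leaves C5 and arrives at N1. In bond language, C2-H2 breaks and C3-H2 forms, C5-H5 breaks and N1-H5 forms. The bond C5-C2, drawn double in the alkene, is drawn triple in the alkyne. The bond C3-N1 drops to a single bond.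

Count the reacting atoms round the loop: N1, H5, C5, C2, H2, C3, and back to N1. That is a ring of six atoms at the transition state.

So what do you want to know? How high is the barrier? Where along the path does the transition state lie? And how far has each of the four bonds to hydrogen come when you reach it?

Two conventions are needed for the walk. For the bonds, bond orders are Wiberg bond orders in the IAO basis and charges are IAO charges. For the heights, energies are given in electronic energy at B3LYP-D3(BJ)/def2-SVP in the gas phase, unless something else is named, and a barrier is counted from the complex of the two partners.

Take a point near the start of the stretch and look at the two hydrogens and their four contacts. The calculation gives that 2% into the stretch of the path in which the bonds change, the electronic energy at B3LYP-D3(BJ)/def2-SVP in the gas phase stands at 16.8 kcal/mol above the complex of the two partners; C3-H2 is 2.03 Å long (bond order 0.03), N1-H5 is 1.72 Å long (0.08), C2-H2 is 1.10 Å long (0.92), C5-H5 is 1.10 Å long (0.85).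

Next, the top. Where is it? In the calculation, the transition state comes at 57% of the stretch of the path in which the bonds change. How does it look in terms of the bonds? Judged by how far the bond changes have come, the transition state is central. And is there any pause on the way? The calculation gives that the path has a single stage.

Now compare the two transfers at that top. Take the H5 transfer by itself: C5-H5 and N1-H5 are about equally far along at the transition state. Take the H2 transfer by itself: at the transition state, C2-H2 and C3-H2 are about equally far along. And one transfer against the other? On the side of the new bonds, at the transition state, C3-H2 is less advanced than N1-H5. On the side of the old bonds, at the transition state, C2-H2 is less advanced than C5-H5.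

How high is that top? The calculation gives a 55.5 kcal/mol barrier in electronic energy above the complex of the two partners at B3LYP-D3(BJ)/def2-SVP in the gas phase. On the same geometries, a second treatment of the energy gives a 62.2 kcal/mol barrier in electronic energy above the complex of the two partners at ωB97M-V/def2-TZVP//B3LYP-D3(BJ)/def2-SVP in the gas phase.

Finally, walk on to the product end of the stretch and look once again at the same four contacts of H2 and H5, and at the energy that goes with them. There the calculation gives that 98% into the stretch of the path in which the bonds change, the electronic energy at B3LYP-D3(BJ)/def2-SVP in the gas phase stands at 37.6 kcal/mol above the complex of the two partners; C3-H2 is 1.12 Å long (bond order 0.88), N1-H5 is 1.03 Å long (0.87), C2-H2 is 1.84 Å long (0.07), C5-H5 is 1.94 Å long (0.05).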